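I look at the step as drawn: `c12ccccc1cc(-c1csc(N/N=C(/C)CC[CH:2]=[CH2:1])n1)cc2.[O-:3][N+:6]#[C:8]c1ccc(cc1)F>>N(=C(/CC[C@@H:2]1[O:3][N:6]=[C:8]([CH2:1]1)c1ccc(F)cc1)C)/Nc1nc(cs1)-c1ccc2c(cccc2)c1`. The forecaster judged the alkene to be an unactivated one. It reasoned that the hydrazone and thiazole part would have little effect on the reacting pi bond. The forecaster thought the fluorine would change the reactivity of the dipole only slightly. The forecaster was given the drawings, the changing bonds, the method and the questions, but no number.

The reaction is a cycloaddition of a nitrile oxide to a terminal alkene.

I read the atoms next. C1 is the terminal methylene carbon of the substrate, and C2 is its neighbour bearing the chain. C8 is the carbon of the nitrile oxide and carries the fluorophenyl ring. O3 is the oxygen of the nitrile oxide, and N6 lies between O3 and C8. Bonds C1-C8 and C2-O3 form. The product holds a five-membered ring.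

Now the height of the barrier, as the forecaster pictured it. It reasoned that the linear dipole unit would have to bend, and that this would be a cheap distortion. The forecaster assumed that dispersion contact between the aryl group and the naphthyl-thiazole part would lower the barrier somewhat.

Then the lengths. The forecaster reasoned that a strongly exothermic step would have an early transition state. It expected both new bonds to be long there. The forecaster argued that C1-C8 would form ahead of the other bond, since C8 should carry the larger frontier orbital coefficient and C1 should be unhindered. It expected C2-O3 to remain the longer of the two.

I turn to the calculation.

Behind both energies and geometries stands a neural network potential named OrbMol v2. The potential was built to copy ωB97M-V with def2-TZVPD. A small network taught on similar steps at the potential's target DFT level corrected geometries and energies alike.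

Gas-phase electronic energy is meant, measured from the isolated molecules.

I begin with the energy of the whole step. The calculation yields a reaction energy of -56.9 kcal/mol between the separated, relaxed molecules of the two sides.

Next I ask how high the step climbs. The answer is a barrier that comes to 6.7 kcal/mol. The blind forecast of 10.0 kcal/mol for the barrier lies 3.3 kcal/mol over the calculated value. The barrier rests on one initial conformer.

Now I need a scale for the bonds. GFN2-xTB gave charges and Wiberg bond orders.

I take the bonds inside the reacting units. The computed structure carries a C1-C2 bond order of 1.70 at the saddle, a C8-N6 bond order of 2.06 and an N6-O3 bond order of 1.38.

Charge comes next. The substrate has given up electron density at the saddle point, and the fluorophenyl nitrile oxide has taken up electron density at the transition state.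

Now C1-C8. The product has C1-C8 of length 1.50 Å at the path's end. The forming bond shows a C1-C8 bond order of 0.26 at the saddle point, with C1-C8 at 2.19 Å in the transition structure. The forecast of 2.25 Å for C1-C8 is 0.06 Å longer than the calculated value.

On to the oxygen side. In the product I find C2-O3 of length 1.45 Å at the path's end. For the forming bond I read a C2-O3 bond order of 0.18 in the transition structure, with C2-O3 of length 2.28 Å in the transition state. The forecast of 2.40 Å for C2-O3 is 0.12 Å longer than the calculated value.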